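`C/[N:9]=[N:2]/[C:6]1(C)CN[C:7]1=O`

A methyl group sits on N9 and another methyl group on C6, and the carbonyl carbon C7 stands directly next to C6 in the step `C/[N:9]=[N:2]/[C:6]1(C)CN[C:7]1=O>>C[N:9]1[N:2]=[C:6](C)CN[C:7]1=O`. Steps of two public data sets, computed anew, with the same pattern of forming, breaking and order-changing bonds between the same elements make up its class. In the reactant, N9 and N2 are joined by a double bond, an azo unit with the methyl group at its N9 end and C6 attached at its N2 end. C6 is a quaternary ring carbon: its four neighbours are N2, the methyl group, a methylene group and C7. The ring as drawn has four members: C6, the methylene carbon, a nitrogen bearing hydrogen, and C7, the carbonyl carbon of a lactam. C7 bears its oxygen, the ring nitrogen and C6. One bond forms and one breaks. N9-C7 is the new bond and C7-C6 is lost, so the carbonyl carbon passes from C6 to the terminal azo nitrogen. C6-N2 rises to a double bond, and N9-N2 drops to a single bond. At the saddle point the reacting atoms N9, N2, C6 and C7 form a ring of four atoms. What is new in the product is a six-membered ring that holds both nitrogen atoms of the former azo unit. N9 now bears its methyl group, N2 and C7; C7 is the carbonyl carbon of a cyclic urea, flanked by N9 and the ring nitrogen that bears hydrogen; and C6, still bearing its methyl and methylene groups, is doubly bonded to N2. Gas phase, electronic energies, barriers from the minimum at the reactant end of the path; the geometries come from B3LYP-D3(BJ)/def2-SVP. -0.2 kcal/mol: by so much this step's barrier moves from M06-2X/def2-TZVP, 48.9 kcal/mol, to ωB97M-V/def2-TZVP, 48.7 kcal/mol. The class's own record, 30 steps computed alike: a median move of -0.2 kcal/mol, eight of ten from -0.7 kcal/mol to +0.5 kcal/mol: this step lies inside that span. The class's median move, -0.2 kcal/mol, is small: what counts on a next step of this class computed alike is the allowance: the barrier at M06-2X/def2-TZVP with the median added came within 0.7 kcal/mol of the barrier at ωB97M-V/def2-TZVP in eight of ten or more of these steps. For this step the sum is 48.7 kcal/mol and the barrier at ωB97M-V/def2-TZVP 48.7 kcal/mol: 0.0 kcal/mol apart, within the allowance; without the median added the miss is 0.2 kcal/mol; this step is one of the 30 steps counted.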